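The forecaster thought first of a ring closure in one pass, with the three-atom unit of one molecule adding across the double bond of the other. The structures set the frame for that thought. The reaction is `Br[C:7]#[N+:5][O-:8].CO/[CH:1]=[CH:2]/[N+](=O)[O-]>>CO[C@@H:1]1[O:8][N:5]=[C:7](Br)[C@H:2]1[N+](=O)[O-]`, and partner A is `[O-:8][N+:5]#[C:7]Br`, which bears N5, C7 and O8, and partner B is `CO/[CH:1]=[CH:2]/[N+](=O)[O-]`, which bears C1 and C2. In partner A the bromine sits on C7, which is tied through N5 to O8. In partner B the methoxy group stands on C1 and the nitro group on C2. Two bonds form, C7-C2 and O8-C1, and the product `CO[C@@H]1ON=C(Br)[C@H]1[N+](=O)[O-]` holds a ring of five atoms as drawn.

The forecaster reasoned that the methoxy group pushes electrons toward the double bond while the nitro group pulls on it. It reasoned that C2 would carry the larger share of the filled frontier orbital of the alkene, and that C1 would be the end open to attack. On the other molecule, the forecaster pictured C7 as the end that accepts electrons and O8 as the end that offers them. The forecaster concluded that the carbon-carbon contact should bring the greater stabilisation, so it expected C7-C2 to be the tighter of the two contacts at the saddle point. Both contacts were expected to stand well away from their final lengths, and so the forecaster judged that the transition state would come early. For the barrier, the forecaster argued that a small reactive three-atom unit and a polarised alkene should keep the electronic cost down. It expected the price of bringing two free molecules together to come on top of that in the free energy.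

Now to the optimised saddle point, where the reacting atoms form a ring of five atoms. On the carbon-carbon side the calculation finds C7-C2 at 2.24 Å at the transition state, against C7-C2 at 1.50 Å at the product end of the path. The blind forecast of 2.15 Å for C7-C2 at the transition state was 0.09 Å too short, which counts as a hit. On the carbon-oxygen side the same structure has O8-C1 at 2.37 Å, and the finished ring has O8-C1 at 1.45 Å at the product end of the path. For this second contact, the blind forecast of 2.45 Å for O8-C1 at the transition state was 0.08 Å too long, which counts as a hit.

How far have the bonds come at that point? A word on definitions is needed here: charges are IAO charges and bond orders are Wiberg bond orders in the IAO basis, at B3LYP-D3(BJ)/def2-SVP. By that measure, C7-C2 stands at 27% of its change in bond order at the transition state, and O8-C1 stands at 20% of its change in bond order. Within partner B the computed structure shows C2-C1 with a bond order of 1.46, and within partner A it shows C7-N5 with a bond order of 2.09. Averaged over the pair, the two forming bonds have made 23% of their change in bond order on average. As to the place of the saddle point on the path, the blind forecast that the transition state would be early holds: this is an early transition state.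

What remains is the height of the climb. For the convention, energies are given in free energy (harmonic, 1 M) at ωB97M-V/def2-TZVP//B3LYP-D3(BJ)/def2-SVP in the gas phase, unless something else is named, and a barrier is counted from the separated molecules. The ring closure comes out with a reaction energy of -40.1 kcal/mol in free energy (harmonic, 1 M) between the separate, relaxed molecules of the two sides at ωB97M-V/def2-TZVP//B3LYP-D3(BJ)/def2-SVP in the gas phase. To get there the two molecules have to pass a barrier of 19.8 kcal/mol in free energy (harmonic, 1 M) above the separated molecules at ωB97M-V/def2-TZVP//B3LYP-D3(BJ)/def2-SVP in the gas phase. On that figure, the blind forecast of 20.0 kcal/mol for the barrier in free energy (harmonic, 1 M) above the separated molecules at ωB97M-V/def2-TZVP//B3LYP-D3(BJ)/def2-SVP in the gas phase was 0.2 kcal/mol too high, which counts as a hit.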